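A: Look at what sits on the reacting atoms in `c1n(-c2ncc(C(=O)N[C@H](C)c3ccc(F)cc3)[c:5]([O-:4])n2)ncc1.[CH2:6]([Br:1])C=C>>c1(ccc([C@@H](C)NC(c2cnc(-n3nccc3)n[c:5]2[O:4][CH2:6]C=C)=O)cc1)F.[Br-:1]`. O4 carries the formal negative charge and is bonded to C5, a carbon of the pyrimidine ring. C5 has a ring nitrogen on one side and, on the other, the ring carbon that bears the amide group. A pyrazole ring hangs on the ring carbon between the two ring nitrogens. C6 is a methylene carbon, bonded to the vinyl group and to Br1.

B: And what has to change?

A: O4-C6 forms and C6-Br1 breaks.

A: As drawn, the step is an SN2 attack on an alkyl halide by an aryloxide.

B: Then what are the two distances at the saddle point, and how far has each bond changed there?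

A: The transition state has lengths of 1.93 Å for O4-C6 and 2.66 Å for C6-Br1 in the transition structure.

B: And in the structures on either side of it?

A: Those have C6-Br1 of length 1.98 Å in the path's first minimum and an O4-C6 distance of 1.46 Å at the end of the path.

B: How does O4 stand to Br1 about C6?

A: The computed saddle point shows O4-C6-Br1 at 163° in the transition state.

B: Now the bond orders of the two bonds in play.

A: In this account GFN2-xTB yielded charges and Wiberg bond orders. The calculation gives an O4-C6 bond order of 0.38 at the saddle and a C6-Br1 bond order of 0.36.

B: O4 has its bond to C5 as well. What is that bond like at the saddle point?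

A: It shows a C5-O4 bond order of 1.36.

B: Which partner gives electrons?

A: In the calculation, the substrate has given up charge at the saddle point, and the allyl bromide has taken up charge at the transition state.

B: How high is the step?

A: On energies, barriers count from the complex of both partners, as gas-phase free energy (low modes after Grimme, 298 K, 1 atm), unless said otherwise.

A: Energies and coordinates are those of OrbMol v2, which is a neural network potential.

A: This step has a barrier of 21.3 kcal/mol. The barrier belongs to one starting conformer. The potential was fitted to ωB97M-V in def2-TZVPD.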